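The bonds to be made and broken stand between labelled atoms in `O=[C:4]=[CH:5]F.O=[C:1]=[CH:9]C(F)(F)F>>O=[C:4]1[C@H:5](F)[C:1](=O)[C@@H:9]1C(F)(F)F`: C5-C1 and C4-C9 form, and C5-C4 and C9-C1 each drop to a single bond. As drawn, from left to right, this step is a [2+2] cycloaddition of two ketenes to a cyclobutane-1,3-dione. The left side holds two separate molecules. The first is fluoroketene, `O=[C:4]=[CH:5]F`, with its carbon-carbon double bond between C4 and C5; C4 is the carbon that bears the oxygen, and C5 carries one fluorine and one hydrogen. The second is trifluoromethylketene, `O=[C:1]=[CH:9]C(F)(F)F`, with its carbon-carbon double bond between C1 and C9; C1 is the carbon that bears the oxygen, and C9 carries the trifluoromethyl group and one hydrogen. The right side holds a single molecule, `O=[C:4]1[C@H:5](F)[C:1](=O)[C@@H:9]1C(F)(F)F`, a ring of four carbons with two ketone groups, one ring carbon lying between them on either side. Each new bond joins the oxygen-bearing carbon of one ketene to the substituted carbon of the other: C5-C1 links the fluorine-bearing carbon to the oxygen-bearing carbon of the trifluoromethyl compound, and C4-C9 links the carbon bearing the trifluoromethyl group to the oxygen-bearing carbon of the fluorine compound. C5 and C9 are stereocentres in the product, each drawn with a defined configuration. Everything here is at B3LYP-D3(BJ)/def2-SVP in the gas phase, the geometries and harmonic frequencies too; throughout this class two molecules become one; the two reaction energies told here are taken between the separate, relaxed molecules of the two sides, as the product side's energy less the reactant side's; each species counts as an ideal gas at 1 atm, 298.15 K. This step's reaction energy is -33.0 kcal/mol in electronic energy and -16.4 kcal/mol in free energy: a correction of +16.6 kcal/mol. Two molecules end as one, so free motion has turned into vibration: the entropy term alone comes to +14.0 kcal/mol; beside the entropy term stands +2.6 kcal/mol of zero-point energy and thermal enthalpy. Leaving the class aside and counting all 22,021 computed steps in which two molecules become one, none larger than 28 non-hydrogen atoms, the middle one of the corrections is +18.1 kcal/mol; four in five stay between +16.1 kcal/mol and +19.7 kcal/mol; where no class is known, add 18.1 kcal/mol to the electronic reaction energy and keep a margin of 2.0 kcal/mol. That count is mostly of cycloadditions, though, and a whole class of any kind can lie outside its margin, often at about 15 kcal/mol. Counting this class alone, 52 steps give a median correction of +16.6 kcal/mol, four in five between +15.8 kcal/mol and +17.3 kcal/mol; this step lies inside that range. For a further step of the class: add 16.6 kcal/mol to its electronic reaction energy to obtain the one in free energy; margin 0.8 kcal/mol, that range's farthest reach from its median; both margins are on the correction between the two kinds of energy, neither on the level's own error. Here the rule by the count of molecules yields -14.9 kcal/mol and the calculation -16.4 kcal/mol: a gap of 1.5 kcal/mol, inside that rule's margin of 2.0 kcal/mol. The class's rule on this step: -33.0 kcal/mol plus 16.6 kcal/mol gives -16.4 kcal/mol, which is the computed value to the tenth; the nearer estimate is the class's.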